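In the step `[Pd+:6](<-[P:3](C)(C)C)([c:5]1c[nH]c2cc(c(cc2c1=O)CCCC)OCCOc1ccccc1)<-[OH:2][B-:1]1(OCCO1)[c:4]1ccc(cc1)F>>[Pd:6]([c:4]1ccc(cc1)F)(<-[P:3](C)(C)C)([c:5]1c(c2c([nH]c1)cc(c(c2)CCCC)OCCOc1ccccc1)=O)<-[OH:2][B:1]1OCCO1`, C4 leaves B1 for Pd6. What happens here is the transmetalation of an aryl boronate to palladium. Pd6 carries trimethylphosphine through P3. Pd6 also holds C5, an aryl carbon of the quinolone ring system, and the hydroxy oxygen O2, which sits on B1 as well and links the metal to the boron. The other bonds of B1 go to both oxygens of the glycol ring and to C4, the ipso carbon of the para-fluorophenyl group. C4 already touches Pd6 at the start, though the drawing shows no bond between the two. Energies and geometries rest on the neural network potential OrbMol v2.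

Working from the drawing alone, the forecaster first noted that the palladium was cationic and the boron anionic, and took the transfer for an internal charge neutralisation that ought to be easy. The forecaster then reasoned that C4 already lay against Pd6 in the vacant site opposite P3, and that much of the organisation cost had therefore been paid in the starting minimum. Against this stood the strained ring through Pd6, O2, B1 and C4, in which the bond from C4 to B1 had to stretch while the ring tilted. The para fluorine was judged to reduce the nucleophilicity of C4 a little, and the strongly donating phosphine across from C4 to weaken the forming bond. The glycol ester seemed a good leaving fragment, since boron gained stabilising oxygen donation as it flattened to trigonal. On balance the forecaster settled on a modest barrier, above a near-barrierless slide on account of the ring strain yet well beneath those of neutral transfers. The saddle point was placed somewhat early to central, with the distance from Pd6 to C4 already near its bonding value and C4 still partly bonded to B1 as it bridged both centres.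

The calculation supplies the geometry first, along the ring through Pd6, O2, B1 and C4. Pd6-C4 runs from 2.35 Å in the first minimum to 2.16 Å in the transition structure and to 2.04 Å in the second minimum. On the forming bond at the transition state the forecaster offered 2.21 Å, which is 0.05 Å too long. C4-B1 is 1.64 Å in the first minimum and 2.02 Å at the transition state. On the breaking bond at the transition state the forecaster said 1.86 Å, which is 0.16 Å too short. At the transition state the four atoms on Pd6 pair off, C4 across from P3 and O2 across from C5. At the transition state the angle C5-Pd6-O2 comes to 173°; it is 175° in the first minimum and 172° in the second minimum. The angle Pd6-C4-B1 is 86° in the first minimum and 76° at the saddle point, and Pd6-O2 is 2.12 Å in the first minimum and 2.15 Å in the transition structure. The potential approximates ωB97M-V in def2-TZVPD. The total of the angles between the oxygens at B1 moves from 325° through 342° in the transition state to 360°. Gas-phase electronic energy is meant, counted from the starting minimum, unless said otherwise. The step passes over a barrier of 12.1 kcal/mol in electronic energy. The path began from a single starting conformer. For the barrier in electronic energy the guess stood at 10.5 kcal/mol, 1.6 kcal/mol too low. The same saddle point carries a free energy barrier of 11.6 kcal/mol at 298 K (low modes treated after Grimme). End minus start is -0.7 kcal/mol in electronic energy, too little to call one the lower, and in free energy at 298 K, end minus start is -1.2 kcal/mol. The remaining steps of the cycle were left out.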